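Start with what you can read off the drawing, `[H]/N=C(/[C:3](C)=[O:8])[CH:1](C)[OH:7]>>[H]/N=C(/[CH:3](C)[OH:8])[C:1](C)=[O:7]`: a central imine carbon, its nitrogen bearing one hydrogen, and on that carbon two neighbours, an acetyl group and a hydroxyethyl group. What changes in this step is this: a carbon-hydrogen bond forms, a hydrogen-oxygen bond forms, a carbon-hydrogen bond breaks, a hydrogen-oxygen bond breaks, a carbon-oxygen single bond becomes a double bond and a carbon-oxygen double bond becomes a single bond; the class of this step holds steps that start from one molecule, taken from two public data sets and computed anew, that share one pattern of such changes with it. The sorting looks at the changing bonds and at which of them share an atom, at nothing beyond in the molecule; the members hold up to 10 non-hydrogen atoms. Which atoms react, then? You have C1, the carbon of the hydroxyethyl group, which bears a methyl group, H1 and O7, and O7 in turn bears H7. You also have C3, the carbonyl carbon of the acetyl group, which bears a methyl group and the doubly bound O8. Both C1 and C3 are joined to the imine carbon. What happens to the two hydrogens? C1-H1 breaks and C3-H1 forms, while O7-H7 breaks and O8-H7 forms. And the two oxygens? C1-O7 rises to a double bond and C3-O8 drops to a single bond. At the saddle point the reacting atoms C1, H1, C3, O8, H7 and O7 form a ring of six atoms. What is new in the product? C1 is now the carbonyl carbon of an acetyl group, and C3 is now the carbon of a hydroxyethyl group, bearing the former H1 and the hydroxy group of O8 and the former H7. Both barriers count from the minimum at the reactant end of the path, at B3LYP-D3(BJ)/def2-SVP in the gas phase, with geometries and harmonic frequencies of that level; in this class one molecule passes through the saddle point. At absolute zero the vibrations still hold energy, the zero-point energy; its change up to the saddle point corrects the electronic barrier. This step's barrier: 57.6 kcal/mol in electronic energy, 52.2 kcal/mol with zero-point energy; the correction is -5.4 kcal/mol. In the 76 steps counted for this class the median correction is -4.2 kcal/mol, four in five from -5.1 kcal/mol to -3.3 kcal/mol; this step's correction lies under that range. An estimate for a further step of the class: its electronic barrier with 4.2 kcal/mol taken off, give or take 0.9 kcal/mol; at least four counted steps in five bear that out. Here: 57.6 kcal/mol less 4.2 kcal/mol leaves 53.4 kcal/mol, against 52.2 kcal/mol computed: 1.2 kcal/mol apart, outside the margin.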